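Question: what changes at the labelled atoms in `COC(=O)[C:4]1=[CH:7][C@@H:9]2[C@@H]([N+](=O)[O-])[C@H](C)[C@H:3]1[O:1][C:8]2=O>>COC(=O)[C:4]1=[CH:3][C@@H](C)[C@H]([N+](=O)[O-])[CH:9]=[CH:7]1.O=[C:8]=[O:1]`, and how does this step stand within its class?

In the reactant `COC(=O)[C:4]1=[CH:7][C@H:9]2[C:8](=O)[O:1][C@@H:3]1[C@@H](C)[C@@H]2[N+](=O)[O-]`, C4 carries the methyl ester group and a ring double bond to C7. C3, bonded to C4, carries one hydrogen and the ring oxygen O1. C9, the other bridgehead, carries one hydrogen and the carbonyl carbon C8. The nitro group sits on the carbon bonded to C9, and the methyl group sits on the carbon bonded to C3. As drawn, from left to right, this step is a retro-Diels-Alder loss of carbon dioxide from the bicyclic adduct of a 2-pyrone and an alkene.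

Three bridges of two atoms each join C3 and C9: C4 with C7, the two carbons bearing the nitro and methyl groups, and O1 with C8. C8 also bears a carbonyl oxygen, and the O1-C8 bridge is the lactone link.

Two molecules stand on the product side. The first, `COC(=O)[C:4]1=[CH:3][C@@H](C)[C@H]([N+](=O)[O-])[CH:9]=[CH:7]1`, is a six-membered carbon ring with two double bonds. The second, `O=[C:8]=[O:1]`, is carbon dioxide, built from C8, O1 and the carbonyl oxygen. The bonds C9-C8 and C3-O1 are gone, and the lactone bridge leaves the ring with them. O1-C8 rises to a double bond. In the ring, C9-C7 rises to a double bond, C4-C3 rises to a double bond, and C7-C4 drops to a single bond.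

The comparison is of electronic energies in the gas phase; both levels are run on one set of geometries, from B3LYP-D3(BJ)/def2-SVP; each reaction energy is taken between the separate, relaxed molecules of the two sides. From B3LYP-D3(BJ)/def2-SVP to B3LYP-D3(BJ)/def2-TZVP this step's reaction energy goes from -4.3 kcal/mol to -10.9 kcal/mol; the shift is -6.6 kcal/mol. For this class (384 counted steps), the median shift is -6.7 kcal/mol and eight of ten fall between -7.5 kcal/mol and -6.2 kcal/mol; among those counted, this step lies inside that span. On a further step of the class, the class's rule gives its reaction energy at B3LYP-D3(BJ)/def2-TZVP as the one at B3LYP-D3(BJ)/def2-SVP less 6.7 kcal/mol, with a margin of 0.8 kcal/mol, that span's farthest reach from its median; the margin tells how well the one level can stand in for the other in this class, not how accurate either is. Applied to this step, the rule turns -4.3 kcal/mol into -11.0 kcal/mol (less 6.7 kcal/mol); at B3LYP-D3(BJ)/def2-TZVP the calculation gives -10.9 kcal/mol, 0.1 kcal/mol away, inside the margin.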